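How much does the barrier of a step like this depend on the kind of calculation, and what do I allow for on the next one?

Start with the drawing: `N[C:1]1(/[C:8]([OH:7])=[CH:9]\O)CC1>>[H]/[O+:7]=[C-:8]/[CH:9](O)[C:1]1(N)CC1`. On the left, C1 is the one substituted carbon of a cyclopropane ring; it bears an amino group and is joined to C8. C8 carries the hydroxyl oxygen O7 and a double bond to C9, and C9 carries a second hydroxyl group and one hydrogen. A carbon-carbon bond forms, a carbon-carbon bond breaks, a carbon-oxygen single bond becomes a double bond and a carbon-carbon double bond becomes a single bond: this step and the other members of its class, steps that start from one molecule, taken from a public data set and computed anew, share this pattern of bonds. The class takes in which changing bonds share an atom and leaves out all else in a structure; in size the members go up to 10 non-hydrogen atoms.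

Here C1 is the atom that changes partners. The C1-C9 bond forms and the C1-C8 bond breaks, which passes the ring carbon with its amino group from C8 over to C9. C8-C9 drops to a single bond, and C8-O7 rises to a double bond. At the saddle point, three of the four labelled atoms form a ring and the other lies outside it. In the product, C9 bears four single bonds: to its hydrogen, its hydroxyl group, C1 and C8. C8 now bears only O7 and C9 and has a formal negative charge, while O7, still holding its hydrogen, has a formal positive charge.

Geometries from B3LYP-D3(BJ)/def2-SVP; on them electronic energies in the gas phase, barriers from the minimum at the reactant end of the path. At B3LYP-D3(BJ)/def2-SVP this step's barrier is 68.5 kcal/mol, at ωB97M-V/def2-TZVP 64.7 kcal/mol: a move by -3.8 kcal/mol. For that change the class's median is -2.7 kcal/mol over 73 steps computed alike; eight of ten lie between -4.4 kcal/mol and -0.3 kcal/mol; this step lies inside that span. What carries over to a next step computed alike is the barrier at B3LYP-D3(BJ)/def2-SVP plus the class's median, with an allowance of 2.4 kcal/mol, as an estimate of the barrier at ωB97M-V/def2-TZVP: it held in eight of ten or more of these steps. Taken as it is, this step's barrier at B3LYP-D3(BJ)/def2-SVP misses the one at ωB97M-V/def2-TZVP by 3.8 kcal/mol; with the median added it reads 65.8 kcal/mol and misses by 1.1 kcal/mol: within the allowance. This step is itself among the 73 steps counted.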